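How far along its path does the saddle point of this step lie, and where does that place the step among others of its class?

The answer starts at the reactant end of the path, before any bond has started to change, where all the atoms of the reaction as drawn still belong to two molecules: `FC(F)(F)[C:4]#[N+:9][O-:8].CC[C:5]#[C:3]C(=O)OC>>CC[c:5]1[o:8][n:9][c:4](C(F)(F)F)[c:3]1C(=O)OC`.

As drawn, from left to right, this step is a 1,3-dipolar cycloaddition of a nitrile oxide to an alkyne.

One molecule is `[O-:8][N+:9]#[C:4]C(F)(F)F`. Its reacting chain runs C4, N9, O8. C4 is joined to N9 by a triple bond and bears the trifluoromethyl group, attached through the carbon that carries the three fluorines. N9 carries the formal positive charge and O8, at the end of the chain, the formal negative charge.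

The other molecule is `CC[C:5]#[C:3]C(=O)OC`, in which a triple bond joins C5 and C3. C5 bears an ethyl group, attached through its methylene carbon. C3 bears a methyl ester group, attached through its carbonyl carbon, and the single-bonded oxygen of that group carries the methyl. None of the reacting atoms bears a hydrogen.

Two bonds form. C4-C3 joins the carbon of the nitrile oxide to the alkyne carbon that bears the ester group. O8-C5 joins the oxygen of the nitrile oxide to the alkyne carbon that bears the ethyl group. No atom is lost: the product `CCc1onc(C(F)(F)F)c1C(=O)OC` holds every atom of both molecules.

In that product, C5, O8, N9, C4 and C3 make up a five-membered ring. The ethyl group stands on C5, the trifluoromethyl group on C4 and the ester group on C3, the ring carbon between the other two substituted carbons. O8 and N9 bear no substituent. C4-N9 and C3-C5, triple bonds in the two molecules, are drawn as ring bonds in the product, and N9-O8, present on both sides, is a ring bond as well. The formal charges on N9 and O8 are gone from the drawing.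

Between these two ends lies the saddle point, where the reacting atoms C4, C3, C5, O8 and N9 form a ring of five atoms, closed by the two forming bonds. How far have C4-C3 and O8-C5 come at that point?

Energies are electronic, at B3LYP-D3(BJ)/def2-SVP in the gas phase, counted from the complex of the two partners; how far a bond has come means the share made of its change in Wiberg bond order between the path's two ends. This step's barrier is 14.8 kcal/mol and its reaction energy -83.7 kcal/mol. The saddle point in numbers: C4-C3 2.25 Å (bond order 0.25) and O8-C5 2.38 Å (bond order 0.18). On the mean the two forming bonds have come 18% of their way at the saddle point; the 118 steps of its class computed alike show a median of 18%, eight of ten between 16% and 20%: this step lies inside that span. Cut in two at their median reaction energy, -76.2 kcal/mol, these steps part so: the more downhill half has its saddle points at a median of 17%, the other half at 19%: in this class the bonds have come less far at the saddle points of the more downhill steps; this step is of the more downhill half. Its class beside two others computed alike, in the order of their median reaction energies; each gives that median and the median of how far the bonds have come at the saddle points: this step's class, 118 steps: -76.2 kcal/mol, 18%; a four-electron ring opening of a 2H-oxete, 209 steps: -27.6 kcal/mol, 48%; a loss of carbon dioxide from a 1,3,4-oxathiazol-2-one to a nitrile sulfide, 44 steps: +8.6 kcal/mol, 62%.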